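A: Begin with what the forecaster could see. It had the drawn reaction `C1CC([C:2]([CH2:5][CH2:9][CH:8]=[CH2:1])=[CH2:7])C1>>C1CC([C:2](=[CH2:5])[CH2:7][CH2:1][CH:8]=[CH2:9])C1`, the list of bonds that change, the boat shape, the level and the medium. It had no energy, no length and no bond order from the calculation.

B: Read the drawing for me.

A: The reactant is `C=CCCC(=C)C1CCC1`, an open chain with two terminal double bonds and a cyclobutyl group on C2. C9-C5 breaks. C1-C7 forms. C1-C8 drops to a single bond and C8-C9 rises to a double bond. On the other side C2-C7 drops to a single bond and C5-C2 rises to a double bond. The product is `C=CCCC(=C)C1CCC1`, the same compound with its labels exchanged.

B: And the four-membered ring?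

A: It is drawn alike on both sides, and none of its bonds stands among those that change.

B: How did the forecaster get from there to the place of the saddle point?

A: The forecaster reasoned that two sides of equal energy should give a symmetric transition state. It expected the saddle point to lie centrally along the path. It also expected the two partial bonds to be equal in length.

B: What about the length itself?

A: The forecaster thought that an alkyl group on C2 would draw the partial bonds somewhat shorter. It reasoned that the boat would make them somewhat longer than a chair would. From these two pulls it guessed one common value for both bonds.

B: And the barrier?

A: The forecaster pictured the chair barrier of the unsubstituted diene as its starting value. It expected the boat to cost a penalty on top of that. It thought that the alkyl group on C2 would give a small stabilisation back, and that the balance would be its guess.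

B: Good. Now the geometry. Where does the new bond stand at the saddle point?

A: The reacting atoms form a ring of six atoms, a boat, and the path runs in one stage. The optimised saddle point has C1-C7 at 2.17 Å at the transition state. On that distance, the forecast of 2.03 Å for C1-C7 came out 0.14 Å too short, which counts as a hit.

B: The bond that goes?

A: It starts as C9-C5 at 1.55 Å at the reactant end of the path. In the saddle-point structure one finds C9-C5 at 2.17 Å at the transition state. The forecast of 2.03 Å for C9-C5 came out 0.14 Å too short, which counts as a hit.

B: How far have the bonds come, in terms of bond order?

A: A word on terms: by bond order is meant the Wiberg bond order in the IAO basis, by charge the IAO charge, at B3LYP-D3(BJ)/def2-SVP. The calculation finds C1-C7 with a bond order of 0.43 at the transition state and C9-C5 with a bond order of 0.43. Within the two three-carbon fragments stand C8-C9 with a bond order of 1.46 and C1-C8 with a bond order of 1.46, then C5-C2 with a bond order of 1.43 and C2-C7 with a bond order of 1.43.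

B: As progress?

A: C1-C7 has made 44% of its change in bond order, and C9-C5 has made 56% of its change in bond order. Further, the two forming and breaking bonds have made 50% of their change in bond order on average. As to the place of the saddle point on the path, the blind forecast that the transition state would be central holds: the saddle point is central.

B: Then the energies. State the convention.

A: Here energies are given in free energy (harmonic, 1 M) at ωB97M-V/def2-TZVP//B3LYP-D3(BJ)/def2-SVP in the gas phase, unless something else is named, and a barrier is counted from the reactant at its lowest located minimum. The two sides are linked by a reaction energy in free energy (harmonic, 1 M) between the separate, relaxed molecules of the two sides at ωB97M-V/def2-TZVP//B3LYP-D3(BJ)/def2-SVP in the gas phase that comes to 0.0 kcal/mol.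

B: Does a medium touch the barrier?

A: For acetonitrile, going from the gas phase to the SMD (solvation model based on density) continuum model of acetonitrile at B3LYP-D3(BJ)/def2-SVP, in electronic energy, moves the barrier, counted from the reactant at its lowest located minimum, by 0.1 kcal/mol, which counts as about the same. For toluene, going from the gas phase to the SMD (solvation model based on density) continuum model of toluene at B3LYP-D3(BJ)/def2-SVP, in electronic energy, moves the barrier, counted from the reactant at its lowest located minimum, by 0.0 kcal/mol, which counts as about the same.

B: What do the other functionals say?

A: On the geometry's own level the climb comes out as a barrier of 38.5 kcal/mol in free energy (harmonic, 1 M) above the reactant at its lowest located minimum at B3LYP-D3(BJ)/def2-SVP in the gas phase. Another functional yields a barrier of 42.8 kcal/mol in free energy (harmonic, 1 M) above the reactant at its lowest located minimum at M06-2X/6-311+G(d,p)//B3LYP-D3(BJ)/def2-SVP in the gas phase.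

B: And the one that was asked for?

A: The computed result is a barrier of 44.9 kcal/mol in free energy (harmonic, 1 M) above the reactant at its lowest located minimum at ωB97M-V/def2-TZVP//B3LYP-D3(BJ)/def2-SVP in the gas phase. Regarding this height, the blind forecast of 41.5 kcal/mol for the barrier in free energy (harmonic, 1 M) above the reactant at its lowest located minimum at ωB97M-V/def2-TZVP//B3LYP-D3(BJ)/def2-SVP in the gas phase came out 3.4 kcal/mol too low.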